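`CC(C)[CH:1]=[C:8]=O.CC(C)[CH:2]=[O:4]`

Two new bonds have to be made, C1-C2 and C8-O4, and two double bonds have to give way: C1-C8 drops to a single bond, and C2-O4 drops to a single bond. The whole change, with the reacting atoms labelled, is `CC(C)[CH:1]=[C:8]=O.CC(C)[CH:2]=[O:4]>>CC(C)[C@@H:1]1[C:8](=O)[O:4][C@@H:2]1C(C)C`.

One reactant is isopropylketene, `CC(C)[CH:1]=[C:8]=O`. Its reacting end is a row of three atoms, C1, C8 and the ketene oxygen, linked by two double bonds. C8 stands in the middle of that row and carries no group of its own. C1 carries one hydrogen and one isopropyl group, attached through the central carbon of the isopropyl. The other reactant is isobutyraldehyde, `CC(C)[CH:2]=[O:4]`. Its carbonyl carbon, C2, also carries one hydrogen and one isopropyl group, and its carbonyl oxygen, O4, carries nothing further. Each molecule therefore brings one isopropyl group, and in each molecule that group stands directly on a reacting carbon.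

The product is `CC(C)[C@@H:1]1[C:8](=O)[O:4][C@@H:2]1C(C)C`. It is a cyclic ester whose ring has four atoms. Going round the ring, the atoms run C1, C8, O4, C2 and back to C1. C8 is now the ester carbonyl carbon, and the old ketene oxygen stays on it as the carbonyl oxygen outside the ring. O4 is now the ring oxygen. The isopropyl group from the ketene stands on C1, next to the carbonyl carbon, and C1 keeps its hydrogen. The isopropyl group from the aldehyde stands on C2, next to the ring oxygen, and C2 keeps its hydrogen as well. The two isopropyl groups thus end up on neighbouring ring carbons. C1 and C2 are both stereocentres in the product as drawn.

31 reactions that we have computed ourselves make up a card of this reaction's class: each, as drawn, a [2+2] cycloaddition of a ketene with a carbonyl compound to a beta-lactone, each with a path that joins its two ends; all of them pair a monosubstituted ketene with an aliphatic aldehyde, and have 9 to 12 non-hydrogen atoms in all. The level is ωB97M-V/def2-TZVP//B3LYP-D3(BJ)/def2-SVP in the gas phase, the energies are electronic, and a barrier counts from the separated molecules. From 11.7 kcal/mol to 23.1 kcal/mol run the middle eight tenths of the card's barriers; the median of all is 17.9 kcal/mol. Tried on its own members, each left out in turn, the median of the others misses the calculated barrier by 3.3 kcal/mol on the mean; 48% of these estimates lie within two kcal/mol. For this reaction the estimate, the median of the other members, is 17.8 kcal/mol. The barrier from the calculation itself is 23.1 kcal/mol. Among the card's barriers this one lies at the upper edge of the span that holds eight of ten. The estimate is 5.3 kcal/mol too low; this miss is larger than the card's mean error, 3.3 kcal/mol. At the saddle point, for C1-C2 eight of ten of the card's reactions have 2.10 Å to 2.45 Å, the card estimates 2.33 Å, and the calculation gives 2.31 Å; for C8-O4 eight of ten of the card's reactions have 1.68 Å to 2.10 Å, the card estimates 1.83 Å, and the calculation gives 1.80 Å. As judged by how far its bonds have changed, the saddle point is early.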